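For the step `F/[CH:7]=[CH:4]/[CH:8]=[CH2:3].Fc1cc(F)cc(C[CH:5]=[O:1])c1>>Fc1cc(F)cc(C[C@@H:5]2[CH2:3][CH:8]=[CH:4][C@H:7](F)[O:1]2)c1`, what barrier and what reaction energy does each level of theory give?

Two bonds have to be made, C3-C5 and C7-O1. No bond is broken outright: C5-O1 drops to a single bond, C3-C8 drops to a single bond and C4-C7 drops to a single bond, while C8-C4 rises to a double bond. The fluorine stays on C7, and the methylene group with its aryl ring stays on C5. The product therefore holds a six-membered ring of O1, C5, C3, C8, C4 and C7. As drawn, from left to right, this step is a hetero-Diels-Alder reaction of a diene with a heterodienophile.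

The saddle point and the minima on both sides were optimised at B3LYP-D3(BJ)/def2-SVP in gas phase, and every other level named in this answer is a single point on those structures. At that saddle point the reacting atoms form a ring of six atoms, endo in shape.

How high is the barrier at the geometry's own level, and what is the reaction energy there? What follows is electronic energy at B3LYP-D3(BJ)/def2-SVP in the gas phase, with each barrier counted from the separated molecules, wherever nothing else is named. The saddle point has a barrier that comes to 13.6 kcal/mol above the separated molecules, in electronic energy at B3LYP-D3(BJ)/def2-SVP in the gas phase. For the two sides the calculation gives a -36.1 kcal/mol reaction energy between the separate, relaxed molecules of the two sides, in electronic energy at B3LYP-D3(BJ)/def2-SVP in the gas phase.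

What comes of a change to B3LYP/def2-SVP, with the dispersion term left out? This single point yields a barrier that comes to 24.5 kcal/mol above the separated molecules, in electronic energy at B3LYP/def2-SVP//B3LYP-D3(BJ)/def2-SVP in the gas phase. The two sides then stand at a -28.7 kcal/mol reaction energy between the separate, relaxed molecules of the two sides, in electronic energy at B3LYP/def2-SVP//B3LYP-D3(BJ)/def2-SVP in the gas phase. At B3LYP-D3(BJ)/def2-SVP, in electronic energy, the D3(BJ) dispersion term lowers the barrier, counted from the separated molecules, by 10.9 kcal/mol.

What comes of a change of basis set alone, to B3LYP-D3(BJ)/def2-TZVP? This single point yields a barrier that comes to 18.1 kcal/mol above the separated molecules, in electronic energy at B3LYP-D3(BJ)/def2-TZVP//B3LYP-D3(BJ)/def2-SVP in the gas phase. The two sides then stand at a -28.1 kcal/mol reaction energy between the separate, relaxed molecules of the two sides, in electronic energy at B3LYP-D3(BJ)/def2-TZVP//B3LYP-D3(BJ)/def2-SVP in the gas phase. In electronic energy in the gas phase, the change from B3LYP-D3(BJ)/def2-SVP to B3LYP-D3(BJ)/def2-TZVP//B3LYP-D3(BJ)/def2-SVP raises the barrier, counted from the separated molecules, by 4.5 kcal/mol.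

And what comes of a change of both functional and basis set, to ωB97M-V/def2-TZVP? The last single point yields a barrier that comes to 19.8 kcal/mol above the separated molecules, in electronic energy at ωB97M-V/def2-TZVP//B3LYP-D3(BJ)/def2-SVP in the gas phase. The two sides then stand at a -36.3 kcal/mol reaction energy between the separate, relaxed molecules of the two sides, in electronic energy at ωB97M-V/def2-TZVP//B3LYP-D3(BJ)/def2-SVP in the gas phase. In electronic energy in the gas phase, the change from B3LYP-D3(BJ)/def2-SVP to ωB97M-V/def2-TZVP//B3LYP-D3(BJ)/def2-SVP raises the barrier, counted from the separated molecules, by 6.2 kcal/mol.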